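What happens in this reaction, and how firm is the barrier that the calculation gives for it: `c1ccc([C:1]#[N+:4][CH2-:7])cc1.Fc1cccc([C:2]#[CH:6])c1>>Fc1cccc([C:2]2=[CH:6][CH2:7][N:4]=[C:1]2c2ccccc2)c1`?

The step drawn here, read from left to right, is a 1,3-dipolar cycloaddition of a nitrile ylide to an alkyne.

Two bonds have to be made, C1-C2 and C7-C6, and no bond breaks as drawn. To see where they go, take the two molecules in turn. The ylide is built on a chain of three atoms: C1, N4 and C7. C1 carries a phenyl ring and is drawn with a triple bond to N4. N4 bears a formal positive charge and has no substituent beyond C1 and C7. C7 is a methylene end, with two hydrogens and a formal negative charge. The alkyne is terminal. C6 bears one hydrogen, and C2 bears a benzene ring with a fluorine atom meta to the alkyne. Both rings stand outside the bond changes, as drawn: the phenyl ring stays on C1, and the fluorinated ring stays on C2.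

So the two ends of the three-atom chain each find an alkyne carbon. C1-C2 joins the carbon with the phenyl ring to the carbon with the fluorinated ring, and C7-C6 joins the methylene end to the carbon with the hydrogen. The new bonds close a five-membered ring of C1, C2, C6, C7 and N4. In that ring C1 has a double bond to N4, C2 has a double bond to C6, and C7 is a methylene group between N4 and C6. The product carries no formal charges.

Electronic energies in the gas phase, barriers from the separated molecules; both levels on geometries from B3LYP-D3(BJ)/def2-SVP.

The barrier of this step: 7.1 kcal/mol at M06-2X/def2-TZVP; 7.8 kcal/mol at ωB97M-V/def2-TZVP; the move, +0.7 kcal/mol.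

That move has a median of -0.3 kcal/mol in its class (50 steps computed alike) and runs from -0.8 kcal/mol to +0.2 kcal/mol in eight of ten: this step lies over the upper end of that span.

A small median move, -0.3 kcal/mol: what counts on a next step of this class computed alike is the allowance, 0.5 kcal/mol around the barrier at M06-2X/def2-TZVP with the median added: it held in eight of ten or more of these steps.

For this step the sum did not come within the allowance: 6.8 kcal/mol, 1.0 kcal/mol from its barrier at ωB97M-V/def2-TZVP; taken as it is, the barrier at M06-2X/def2-TZVP misses that at ωB97M-V/def2-TZVP by 0.7 kcal/mol; this step is one of the 50 steps counted.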